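Start with the bonds you have to make and break in this step: `FC(F)(F)[C:7](=[CH2:4])[CH-:6][N+:9]#[C:8]c1ccccc1>>FC(F)(F)[C:7]1=[CH:6][N:9]=[C:8](c2ccccc2)[CH2:4]1`. The one new bond is C8-C4, and it closes the ring. Nothing is drawn as breaking outright. Look instead at what changes around the new bond: C7-C4 drops to a single bond, C6-C7 rises to a double bond, and C8-N9, drawn triple on the left, is drawn double on the right. The formal charges on C6 and N9 are gone from the right-hand side, and the product is drawn with a five-membered ring that holds one nitrogen. The phenyl ring stays on C8 and the trifluoromethyl group stays on C7.

The step drawn here, read from left to right, is a 1,5-electrocyclisation of a C-vinyl nitrile ylide.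

Now, how high is the barrier? And is that one number or several? If you quote a different kind of energy for the same saddle point, how far does the value move? And what happens when you keep the geometries and change the level? Let us take these one at a time, and we need a convention to begin: the level is ωB97M-V/def2-TZVP//B3LYP-D3(BJ)/def2-SVP in the gas phase, the energies are given in electronic energy and a barrier is counted from the reactant at its lowest located minimum, unless something else is named.

On that footing, the calculation finds a barrier that comes to 8.9 kcal/mol above the reactant at its lowest located minimum, in electronic energy at ωB97M-V/def2-TZVP//B3LYP-D3(BJ)/def2-SVP in the gas phase. Think of this as the bottom rung of a ladder of energies. The next rung up the ladder is a barrier that comes to 8.5 kcal/mol above the reactant at its lowest located minimum, in electronic energy with zero-point energy at ωB97M-V/def2-TZVP//B3LYP-D3(BJ)/def2-SVP in the gas phase.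

What is the enthalpy of activation? It is the heat taken up at constant pressure on the way to the saddle point. For this molecule the calculation has a barrier that comes to 8.0 kcal/mol above the reactant at its lowest located minimum, in enthalpy at ωB97M-V/def2-TZVP//B3LYP-D3(BJ)/def2-SVP in the gas phase.

Free energy is the next rung, and there you read a barrier that comes to 9.1 kcal/mol above the reactant at its lowest located minimum, in free energy (harmonic, 1 atm) at ωB97M-V/def2-TZVP//B3LYP-D3(BJ)/def2-SVP in the gas phase. Change the standard state and you read a barrier that comes to 9.1 kcal/mol above the reactant at its lowest located minimum, in free energy (harmonic, 1 M) at ωB97M-V/def2-TZVP//B3LYP-D3(BJ)/def2-SVP in the gas phase. Change the treatment of the low modes and the computed value is a barrier that comes to 8.9 kcal/mol above the reactant at its lowest located minimum, in free energy (low modes after Grimme, 1 atm) at ωB97M-V/def2-TZVP//B3LYP-D3(BJ)/def2-SVP in the gas phase. Keep that treatment, change the standard state again, and you arrive at a barrier that comes to 8.9 kcal/mol above the reactant at its lowest located minimum, in free energy (low modes after Grimme, 1 M) at ωB97M-V/def2-TZVP//B3LYP-D3(BJ)/def2-SVP in the gas phase.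

You can also read the ladder as shifts. For the zero-point rung, the barrier, counted from the reactant at its lowest located minimum, moves by 0.4 kcal/mol when electronic energy with zero-point energy takes the place of electronic energy at B3LYP-D3(BJ)/def2-SVP in the gas phase: the two values count as about the same. For the enthalpy rung, the barrier, counted from the reactant at its lowest located minimum, moves by 0.9 kcal/mol when enthalpy takes the place of electronic energy at B3LYP-D3(BJ)/def2-SVP in the gas phase: the two values count as about the same. For the free-energy rung, the barrier, counted from the reactant at its lowest located minimum, moves by 0.2 kcal/mol when free energy (harmonic, 1 M) takes the place of electronic energy at B3LYP-D3(BJ)/def2-SVP in the gas phase: the two values count as about the same.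

What about the level of theory? Hold the structures still and change only the energy calculation. Keeping the structures of the saddle point and of the minima on both sides as B3LYP-D3(BJ)/def2-SVP gave them, the barrier in electronic energy above the reactant at its lowest located minimum in the gas phase is 12.5 kcal/mol at B3LYP-D3(BJ)/def2-SVP, 11.5 kcal/mol at M06-2X/6-311+G(d,p), 12.0 kcal/mol at M06-2X/6-31G(d), 11.5 kcal/mol at ωB97X-D/def2-SVP and 8.9 kcal/mol at ωB97M-V/def2-TZVP. Now take the comparisons one by one. From B3LYP-D3(BJ)/def2-SVP to M06-2X/6-31G(d)//B3LYP-D3(BJ)/def2-SVP the barrier, counted from the reactant at its lowest located minimum, moves by 0.5 kcal/mol: the two values count as about the same; both barriers are in electronic energy in the gas phase. From B3LYP-D3(BJ)/def2-SVP to M06-2X/6-311+G(d,p)//B3LYP-D3(BJ)/def2-SVP the barrier, counted from the reactant at its lowest located minimum, moves by 1.0 kcal/mol: the two values count as about the same; both barriers are in electronic energy in the gas phase. From B3LYP-D3(BJ)/def2-SVP to ωB97X-D/def2-SVP//B3LYP-D3(BJ)/def2-SVP the barrier, counted from the reactant at its lowest located minimum, moves by 1.0 kcal/mol: the two values count as about the same; both barriers are in electronic energy in the gas phase.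

And where does the step lead? The step has a -44.1 kcal/mol reaction energy between the minima at the two ends of the path, in electronic energy at B3LYP-D3(BJ)/def2-SVP in the gas phase. The step shows a -52.0 kcal/mol reaction energy between the minima at the two ends of the path, in electronic energy at ωB97M-V/def2-TZVP//B3LYP-D3(BJ)/def2-SVP in the gas phase.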